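Question: for the ring opening `C[CH:6]1[C:8](N)(N)[C:5](N)=[C:4]1C>>C/[CH:6]=[C:4](/C)[C:5](N)=[C:8](N)N`, what does a reading of the structures alone lead one to expect for the barrier, for the length of the breaking bond and for the position of the transition state, and what does the calculation give?

On seeing the structures, the forecaster thought of a conrotatory electrocyclic opening of a cyclobutene. To the forecaster the event was a sigma bond traded for an extended pi system. The forecaster reasoned that the two amino groups on C8 would feed lone-pair density into the pi orbital developing at that carbon. It reasoned that a donor on the breaking carbon should bring the barrier down sharply, and that two donors should bring it down further. The forecaster judged the methyl group on C6 to be a mild donor of small electronic weight. In the forecaster's view the amino group on C5 and the methyl group on C4 would stabilise the open diene, and it thought that the opening of the small ring would add to the energy released. The forecaster concluded that the transition state should come early, since the product was thought to be strongly stabilised and the donors were expected to act at small stretch. The breaking bond was accordingly expected to be only a little elongated. The barrier was expected to lie well below that of the unsubstituted parent ring.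

Now the structures as drawn. The reactant `C[C:4]1=[C:5](N)[C:8](N)(N)[CH:6]1C` is a four-membered ring made of C6, C8, C5 and C4. C8 bears two amino groups, C5 bears one, and C4 and C6 each bear a methyl group. The product `C/[CH:6]=[C:4](/C)[C:5](N)=[C:8](N)N` is an open chain. Between the two pictures C8-C6 breaks. C5-C8 rises to a double bond, C5-C4 drops to a single bond, and C4-C6 rises to a double bond. The four reacting atoms form a ring of four at the transition state.

A word on the quantities used for the saddle point: bond orders are Wiberg bond orders in the IAO basis and charges are IAO charges, at B3LYP-D3(BJ)/def2-SVP on the data set's geometries. For the breaking bond the calculation gives a C8-C6 distance of 2.25 Å at the transition state and a bond order of 0.43 for C8-C6. On how far that bond has changed: C8-C6 has made 55% of its change in bond order. Around the rest of the ring the calculation gives a bond order of 1.14 for C5-C8, a bond order of 1.50 for C5-C4 and a bond order of 1.29 for C4-C6. The two carbons of the breaking bond appear as C8 with a charge of 0.21 e and C6 with a charge of -0.21 e.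

The question of height comes next, and a convention is needed: what follows is electronic energy at B3LYP-D3/TZVP in the gas phase wherever nothing else is named, with each barrier counted from the reactant as the data set optimised it on its own. The RGD1 data set reports no path followed from this saddle point at a DFT level; it assigned the saddle point to this reaction with a trained classifier; the energies, at B3LYP-D3/TZVP, are the set's own, and the bond orders and charges are ours, at B3LYP-D3(BJ)/def2-SVP on the set's geometries. The data set lists this step in the opposite direction: the side told here as the reactant is the one that it lists as the product, and the barrier told here is counted from the data set's own energies of the saddle point and of that side. For the opening the calculation gives a barrier in electronic energy at B3LYP-D3/TZVP in the gas phase (above the reactant as the data set optimised it on its own) that comes to 27.6 kcal/mol. The balance between the two sides is a reaction energy of -16.2 kcal/mol in electronic energy at B3LYP-D3/TZVP in the gas phase (between the molecules of the two sides, each as the data set optimised it on its own). For the way back, the closing of the ring, the calculation gives a 43.8 kcal/mol reverse barrier in electronic energy at B3LYP-D3/TZVP in the gas phase (above the product as the data set optimised it on its own).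

The verdicts follow, item by item. On the height of the barrier: the blind forecast of 22.0 kcal/mol for the barrier in electronic energy at B3LYP-D3/TZVP in the gas phase (above the reactant as the data set optimised it on its own) came out 5.6 kcal/mol too low. On the breaking bond: the blind forecast of 2.08 Å for C8-C6 at the transition state came out 0.17 Å too short. On the position of the saddle point: the blind forecast that the transition state would be early does not hold: the transition state is central.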